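At the reactant end of the path stand two molecules, the ring `O=c1o[cH:2][cH:1][cH:8][cH:5]1` and the alkene `Fc1c(F)c(F)c([CH:7]=[CH2:9])c(F)c1F`. The ring has six atoms, five carbons and one oxygen. Its carbonyl carbon is bonded to the ring oxygen, C2 is bonded to that same oxygen, and C5 is bonded to the carbonyl carbon; C1 and C8 lie between C2 and C5. In the alkene, C7 carries a benzene ring with five fluorine atoms, and C9 is the methylene end of the double bond C9-C7. The product as drawn is `O=C1O[C@H:2]2[CH:1]=[CH:8][C@@H:5]1[CH2:9][C@H:7]2c1c(F)c(F)c(F)c(F)c1F`. The step drawn here, read from left to right, is a Diels-Alder reaction of a 2-pyrone with an alkene.

Setting the two sides against each other, two new bonds form: C5-C9 and C2-C7. C9-C7 drops to a single bond. C8-C1 rises to a double bond. C5-C8 and C1-C2 each drop to a single bond. The carbonyl group and the ring oxygen stay in place as a bridge from C5 to C2. What stays open lies along the path: the distances between the atoms that join, the place of the transition state, its height, and the energy of one end of the path against the other.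

The atoms to look at are C5 and C9 on one side, C2 and C7 on the other. Unless something else is named, an energy here is an electronic energy at B3LYP-D3(BJ)/def2-SVP in the gas phase, and a barrier is counted from the complex of the two partners. By bond order is meant the Wiberg bond order in the IAO basis. How long are C5-C9 and C2-C7 near the start of the stretch in which they change, and what is the energy there? 4% into the stretch of the path in which the bonds change, the electronic energy at B3LYP-D3(BJ)/def2-SVP in the gas phase stands at 11.6 kcal/mol above the complex of the two partners; C5-C9 is 2.59 Å long (bond order 0.07), C2-C7 is 2.70 Å long (0.05).

Where does the transition state lie? The transition state comes at 49% of the stretch of the path in which the bonds change. Judged by how far the bond changes have come, the transition state is central. The path runs in one stage.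

How high is that transition state? The climb to it comes out as a barrier of 24.4 kcal/mol in electronic energy above the complex of the two partners at B3LYP-D3(BJ)/def2-SVP in the gas phase. Beside it stands a barrier of 27.3 kcal/mol in electronic energy above the complex of the two partners at ωB97M-V/def2-TZVP//B3LYP-D3(BJ)/def2-SVP in the gas phase.

And how long are C5-C9 and C2-C7 once the energy has passed its top? 74% into the stretch of the path in which the bonds change, the electronic energy at B3LYP-D3(BJ)/def2-SVP in the gas phase stands at 13.8 kcal/mol above the complex of the two partners; C5-C9 is 1.83 Å long (bond order 0.79), C2-C7 is 2.02 Å long (0.66). The point at 74% of that stretch is not the path's end: its energy stands 28.0 kcal/mol above the minimum at the product end of the path. The step as a whole has a reaction energy of -14.2 kcal/mol in electronic energy between the minima at the two ends of the path at B3LYP-D3(BJ)/def2-SVP in the gas phase. B3LYP-D3(BJ)/def2-SVP puts this step's reaction energy too high: on the same geometries ωB97M-V/def2-TZVP gives -21.4 kcal/mol.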